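`CCC[Si:2](C)(C)[CH2:7][C:3]#[N:8]`

Let us begin with what is drawn on the board. We have the silicon Si2 carrying two methyl groups and a propyl chain, and its fourth bond runs to the methylene carbon C7. Next to C7 stands the cyano group, with C3 joined to N8 by a triple bond. We write the whole step out: `CCC[Si:2](C)(C)[CH2:7][C:3]#[N:8]>>CCC[Si:2](C)(C)[N:8]=[C:3]=[CH2:7]`. The step drawn here, read from left to right, is a 1,3 shift of silicon from carbon to nitrogen in alpha-silyl nitriles. On the right the silicon sits on N8, and C7-C3 and C3-N8 are both drawn double. So Si2-N8 forms and Si2-C7 breaks.

What would we look for from the structures alone? The forecaster pictured silicon bridging C7 and N8 at the transition state. It reasoned that silicon would tolerate expanded coordination, so nitrogen should attach before carbon lets go. That would make Si2-N8 the bond to change ahead of Si2-C7. The forecaster judged that the product would lie above the nitrile, and it reasoned that such a step should have a late transition state. The forecaster reasoned that both bond changes should pass through a single saddle, so the path should run in one stage. The forecaster expected the cyano group to stabilise carbanion-like character on C7, and that should keep the barrier in check.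

Now to the calculation, and two conventions for our numbers. Here the level is B3LYP-D3(BJ)/def2-SVP in the gas phase, energies are told in electronic energy and a barrier is measured from the minimum at the reactant end of the path, save where something else is named. Bond orders are Wiberg bond orders in the IAO basis and charges are IAO charges.

We walk the path from the reactant end. The atoms to watch are Si2, N8 and C7. 25% of the way along the stretch of the path in which the bonds change, the electronic energy at B3LYP-D3(BJ)/def2-SVP in the gas phase lies 42.2 kcal/mol above the minimum at the reactant end of the path; Si2-N8 measures 2.52 Å (bond order 0.07), Si2-C7 measures 2.26 Å (0.52).

Where does the transition state lie? The transition state is reached at 45% of the stretch of the path in which the bonds change. As for its position between the two ends, the blind forecast that the transition state would be late does not hold: early or late is judged here by the bond orders: on average the two forming and breaking bonds have come 51% of their way at the transition state (early under 40%, late over 60%), which makes it central; the place on the way, in per cent of the stretch, is a second measure.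

Do Si2-N8 and Si2-C7 change together, or one after the other? Si2-C7 reaches half of its change at 31% of the stretch of the path in which the bonds change, and Si2-N8 reaches half of its change at 57% of that stretch. The blind forecast that Si2-N8 would change before Si2-C7 along the path does not hold: along the path Si2-N8 lags behind Si2-C7. Si2-C7 is further along than Si2-N8 at the transition state.

How high is this saddle? The climb comes out as a barrier of 52.6 kcal/mol above the minimum at the reactant end of the path, in electronic energy at ωB97M-V/def2-TZVP//B3LYP-D3(BJ)/def2-SVP in the gas phase. The path's own energies give a barrier of 54.9 kcal/mol above the minimum at the reactant end of the path, in electronic energy at B3LYP-D3(BJ)/def2-SVP in the gas phase. The blind forecast of 31.0 kcal/mol for the barrier in electronic energy above the minimum at the reactant end of the path at B3LYP-D3(BJ)/def2-SVP in the gas phase was 23.9 kcal/mol too low. For the shape of the profile, the blind forecast that the path would run in one stage holds: the path has a single stage.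

We keep our eyes on Si2, N8 and C7 once more. 74% of the way along the stretch of the path in which the bonds change, the electronic energy at B3LYP-D3(BJ)/def2-SVP in the gas phase lies 34.9 kcal/mol above the minimum at the reactant end of the path; Si2-N8 measures 1.89 Å (bond order 0.62), Si2-C7 measures 3.00 Å (0.03). At 74% of that stretch the path is not yet at its end: the energy there lies 27.5 kcal/mol above the minimum at the product end of the path. The calculation gives a reaction energy that comes to 7.4 kcal/mol between the minima at the two ends of the path, in electronic energy at B3LYP-D3(BJ)/def2-SVP in the gas phase.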